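`N=[C:1](N)[NH2:5].C/[CH:4]=[CH:9]\O`

C9-C1 forms, C4-N5 forms and C1-N5 breaks in this reaction: `N=[C:1](N)[NH2:5].C/[CH:4]=[CH:9]\O>>[H]/N=[C:1](/N)[CH:9](O)[CH:4](C)[NH2:5]`. What changes in this step is this: a carbon-carbon bond forms, a carbon-nitrogen bond forms, a carbon-nitrogen bond breaks and a carbon-carbon double bond becomes a single bond; the class of this step holds steps that start from two molecules, taken from a public data set and computed anew, that share one pattern of such changes with it. For the class it counts which bonds change and which of them share an atom, nothing else in the molecules; no member has more than 10 non-hydrogen atoms.

What are the two molecules? The left one is guanidine: C1 is its carbon, doubly bonded to an unlabelled imine nitrogen and singly bonded to an unlabelled amino nitrogen and to the amino nitrogen N5. The right one is an enol: C4 and C9 share the double bond, C4 bears a methyl group and a hydrogen, and C9 bears a hydroxyl group and a hydrogen. Which further bond changes, then? C9-C4 drops to a single bond. Look at the four reacting atoms and you see that N5 changes its carbon partner while C1 takes on a carbon partner. At the saddle point, C1, N5, C4 and C9 form a ring of four atoms. What is new in the product? C1 now bears C9 in the place of N5, C9 bears C1, and C4 bears N5 as an amino group, with a single bond between C4 and C9.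

The two barriers told here count from the separated molecules; in this class two molecules meet at the saddle point; all at B3LYP-D3(BJ)/def2-SVP in the gas phase, the geometries and harmonic frequencies too. Zero-point energy is what a molecule's vibrations keep at absolute zero; a barrier takes in its change from starting point to saddle point. This step has an electronic barrier of 64.1 kcal/mol; with zero-point energy it stands at 64.3 kcal/mol: a correction of +0.2 kcal/mol. Counted over 210 of the class's steps, the correction has a median of +1.1 kcal/mol; the middle four fifths reach from +0.3 kcal/mol to +1.9 kcal/mol; the step told here lies under that range. A margin of 0.8 kcal/mol around the electronic barrier plus 1.1 kcal/mol took in at least four in five of these steps: keep it for a further step. Applied here the rule yields 65.2 kcal/mol, the calculation 64.3 kcal/mol; that leaves 0.9 kcal/mol, which is outside the margin.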